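What can be read off the drawing before any energy is asked for? The diene `[CH2:5]=[CH:6]/[CH:9]=[CH:8]/C` has a methyl group on C8 and nothing but hydrogen on its other terminus, C5. The dienophile `C/[CH:3]=[CH:4]/C=O` has a methyl group on C3 and the aldehyde group on C4. In the product `C[C@@H:8]1[CH:9]=[CH:6][CH2:5][C@H:3](C)[C@H:4]1C=O` the bonds C5-C3 and C8-C4 are new bonds. C6-C9 rises to a double bond. C5-C6, C9-C8 and C3-C4 each drop to a single bond. The ring of the drawn product has six members, and the methyl-bearing carbon C8 ends up next to the aldehyde-bearing carbon C4.

How high should the climb be? The forecaster reasoned that the aldehyde group would take up electron density from the diene and so bring the barrier below that of a plain olefin. It expected the methyl groups on both partners to add some cost at the forming bonds. For the reaction energy, the forecaster reasoned that two pi bonds would be traded for two sigma bonds, so that the value should be strongly negative, and it expected the substituents to trim that somewhat.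

A barrier is a number only once its convention is fixed: what follows is electronic energy at ωB97M-V/def2-TZVP on geometries from B3LYP-D3(BJ)/def2-SVP in the gas phase wherever nothing else is named, with each barrier counted from the separated molecules. For the exo saddle point with the s-cis enal, the calculation finds a barrier of 19.2 kcal/mol in electronic energy above the separated molecules at ωB97M-V/def2-TZVP//B3LYP-D3(BJ)/def2-SVP in the gas phase. The blind forecast of 22.0 kcal/mol for the barrier in electronic energy above the separated molecules at ωB97M-V/def2-TZVP//B3LYP-D3(BJ)/def2-SVP in the gas phase lies 2.8 kcal/mol over the calculated value. On the far side of the saddle point stands a reaction energy in electronic energy between the separate, relaxed molecules of the two sides at ωB97M-V/def2-TZVP//B3LYP-D3(BJ)/def2-SVP in the gas phase that comes to -40.7 kcal/mol. As to the energy of the whole step, the blind forecast of -38.0 kcal/mol for the reaction energy in electronic energy between the separate, relaxed molecules of the two sides at ωB97M-V/def2-TZVP//B3LYP-D3(BJ)/def2-SVP in the gas phase lies 2.7 kcal/mol over the calculated value.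

From where else can the count start? The two partners form a complex, and from that zero the same saddle point has a barrier of 19.0 kcal/mol in electronic energy above the complex of the two partners at ωB97M-V/def2-TZVP//B3LYP-D3(BJ)/def2-SVP in the gas phase. At the level of the geometry itself, counted from the complex of the two partners the barrier in electronic energy at B3LYP-D3(BJ)/def2-SVP in the gas phase is 1.9 kcal/mol higher than counted from the separated molecules. Keep basis-set superposition in mind: with a double-zeta basis, partners that sit close use each other's basis functions, so the complex and the saddle point both come out a few kcal/mol too low relative to the separated molecules.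

What do other levels say of the same geometries? Side by side, with the saddle point and the minima on both sides kept as optimised at B3LYP-D3(BJ)/def2-SVP, the barrier in electronic energy above the separated molecules in the gas phase comes to 12.2 kcal/mol at B3LYP-D3(BJ)/def2-SVP, 16.5 kcal/mol at B3LYP-D3(BJ)/def2-TZVP, 18.1 kcal/mol at M06-2X/def2-TZVP, 10.2 kcal/mol at PBE0-D3(BJ)/def2-SVP and 19.2 kcal/mol at ωB97M-V/def2-TZVP. Against the geometry's own level, going from B3LYP-D3(BJ)/def2-SVP to B3LYP-D3(BJ)/def2-TZVP//B3LYP-D3(BJ)/def2-SVP, in electronic energy in the gas phase, raises the barrier, counted from the separated molecules, by 4.3 kcal/mol. Changing the functional as well, going from B3LYP-D3(BJ)/def2-SVP to M06-2X/def2-TZVP//B3LYP-D3(BJ)/def2-SVP, in electronic energy in the gas phase, raises the barrier, counted from the separated molecules, by 5.9 kcal/mol. Staying in the geometry's own basis, going from B3LYP-D3(BJ)/def2-SVP to PBE0-D3(BJ)/def2-SVP//B3LYP-D3(BJ)/def2-SVP, in electronic energy in the gas phase, lowers the barrier, counted from the separated molecules, by 2.0 kcal/mol.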